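On seeing the structures, the forecaster thought of a carboxyl group sliding from one carbon to its neighbour. Let us put the reactant on the board, `N[C:1](N)([C-:9]=[NH2+:5])[C:6](=O)O`. C1 carries two amino groups, the carboxyl carbon C6 and the carbon C9. C9 is drawn with a negative formal charge and a double bond to N5, which is drawn with the positive one. The product is `N[C:1](N)=[C:9]([C:6](=O)O)[NH2:5]`, drawn without formal charges. C6-C9 forms and C6-C1 breaks, and the three carbons C1, C6 and C9 make up a ring of three atoms at the transition state.

The forecaster reasoned that C9 would act as a nucleophile toward C6 on the neighbouring atom. It reasoned that the two centres should already be held close. The forecaster pictured a bridged arrangement in which C6 would be partly bonded to both C1 and C9. The forecaster expected the charge-separated reactant to be a high starting point, and it expected the neutral product to lie well beneath it. From that driving force and that closeness the forecaster concluded that the saddle point should come early, with the breaking bond only somewhat stretched and the forming bond still long. The forecaster argued that the two amino groups on C1 should steady the positive character developing there, and that the carbonyl should take up density from the attacking carbon. A small barrier was therefore expected.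

Now we turn to the calculation, geometry first. At the start of the path we find a C6-C1 distance of 1.55 Å at the reactant end of the path. At the saddle point the calculation gives lengths of 1.84 Å for C6-C9 and 1.78 Å for C6-C1 at the transition state, and the migrating carbon ends with a C6-C9 distance of 1.44 Å at the product end of the path. The vibration that carries the molecule over the top shows a single imaginary frequency of 539i cm-1.

How far has each bond come at that point? A word on the bookkeeping: the charges are IAO charges and the bond orders are of Wiberg's kind, in the IAO basis, at B3LYP-D3(BJ)/def2-SVP. The calculation gives a bond order of 0.48 for C6-C9 at the transition state and a bond order of 0.52 for C6-C1. On the progress of the pair, on average the two forming and breaking bonds stand at 41% of their change in bond order, and along the path C6-C9 and C6-C1 change together. For the charge on the migrating carbon, the calculation gives C6 with a charge of 0.51 e at the reactant end of the path and then C6 with a charge of 0.47 e at the transition state.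

Next we ask how high the saddle point stands. For the energies, what follows is electronic energy at ωB97M-V/def2-TZVP on geometries from B3LYP-D3(BJ)/def2-SVP in the gas phase wherever nothing else is named, with each barrier counted from the minimum at the reactant end of the path. According to the calculation, on this one geometry the barrier in electronic energy above the minimum at the reactant end of the path in the gas phase comes to 17.1 kcal/mol at B3LYP-D3(BJ)/def2-SVP, 19.4 kcal/mol at M06-2X/def2-TZVP and 21.0 kcal/mol at ωB97M-V/def2-TZVP. For the whole step the calculation gives a reaction energy of -49.7 kcal/mol in electronic energy between the minima at the two ends of the path at ωB97M-V/def2-TZVP//B3LYP-D3(BJ)/def2-SVP in the gas phase.

We can now go through the guesses one at a time. On the height of the climb, the blind forecast of 13.0 kcal/mol for the barrier in electronic energy above the minimum at the reactant end of the path at ωB97M-V/def2-TZVP//B3LYP-D3(BJ)/def2-SVP in the gas phase came out 8.0 kcal/mol too low. On where the saddle point lies along the path, the blind forecast that the transition state would be early does not hold: the transition state is central. On the forming bond, the blind forecast of 2.00 Å for C6-C9 at the transition state came out 0.16 Å too long. On the breaking bond, the forecast of 1.80 Å for C6-C1 came out 0.02 Å too long, which counts as a hit.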